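Start with what sits on the reacting atoms, and draw the chloro case first: `Cl[C:1]1=[CH:5][CH:2]=[CH:8]C1.FC[CH:7]=[O:9]>>FC[C@@H:7]1[C@@:1]2(Cl)C[C@H:8]([CH:2]=[CH:5]2)[O:9]1`. In the diene `Cl[C:1]1=[CH:5][CH:2]=[CH:8]C1`, C1 carries the chlorine and is double-bonded to C5. C5 is joined to C2, C2 is double-bonded to C8, and a ring methylene links C8 back to C1. C8 carries a hydrogen and no other group. The partner is the aldehyde `FC[CH:7]=[O:9]`, where C7 carries a fluoromethyl group and a hydrogen and is double-bonded to O9.

Two bonds form in every member: C1-C7 and C8-O9. C5-C2 rises to a double bond, C1-C5 drops to a single bond, C2-C8 drops to a single bond, and C7-O9 drops to a single bond. The reacting atoms C1, C7, O9, C8, C2 and C5 form a ring of six atoms at the transition state. The product `FC[C@H:7]1[O:9][C@H:8]2[CH:2]=[CH:5][C@:1]1(Cl)C2` makes the result easy to see. The old ring methylene is now a one-carbon bridge between C1 and C8, a second bridge holds C5 and C2, and a third holds C7 and O9. C1 ends up bonded to its group, to C5, to C7 and to the bridge methylene, with no hydrogen on it.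

Only the group on C1 changes through the series. Next to chloro stand methoxy in `CO[C:1]1=[CH:5][CH:2]=[CH:8]C1`, methyl in `C[C:1]1=[CH:5][CH:2]=[CH:8]C1` and ethyl in `CC[C:1]1=[CH:5][CH:2]=[CH:8]C1`, each paired with the same aldehyde. In all four the group is bonded straight to C1, one of the two diene carbons that take a new bond. The other such carbon, C8, is the same in every member, and so are C7 and O9. As drawn, the groups fall into two pairs. Chloro and methoxy reach C1 through an atom other than carbon, chlorine in one and oxygen in the other, and that oxygen carries a methyl group. Methyl and ethyl reach C1 through carbon, and ethyl is methyl with a second carbon added to the chain.

What should that one group do to the barrier? The forecaster reasoned that the fluorine made the carbonyl poor in electrons and that the diene's push into it would govern the reaction. A group that pushes electrons into the diene should bring the barrier down, and one that pulls them away should push it up. The forecaster expected that methoxy would give the lowest barrier, since its lone pair should donate strongly and its size should matter little. Methyl should come next as a mild donor of small size. Ethyl should donate about as well as methyl, but the forecaster judged that its extra carbon would press on the forming C1-C7 bond and that it would sit slightly above methyl. The forecaster reasoned that chloro would pull electrons out of the diene and give few back through its lone pairs, and it expected the highest barrier of the four from that group.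

Now for the energies. What follows is electronic energy at ωB97M-V/def2-TZVP on geometries from B3LYP-D3(BJ)/def2-SVP in the gas phase, with each barrier counted from the separated molecules, wherever nothing else is named. The blind forecast that the barriers would rise in the order the methoxy member, the methyl member, the ethyl member and the chloro member does not hold: in rising order of the barrier in electronic energy above the separated molecules at ωB97M-V/def2-TZVP//B3LYP-D3(BJ)/def2-SVP in the gas phase: the methyl member, 16.5 kcal/mol, and the ethyl member, 16.6 kcal/mol, about the same; the chloro member, 17.9 kcal/mol; the methoxy member, 19.1 kcal/mol. The four barriers cover a range of 2.6 kcal/mol between the lowest and the highest value of the barrier in electronic energy above the separated molecules at ωB97M-V/def2-TZVP//B3LYP-D3(BJ)/def2-SVP in the gas phase in the series.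

What else changes from member to member? The first quantity to check is the reaction energy. In rising order of the reaction energy in electronic energy between the separate, relaxed molecules of the two sides at ωB97M-V/def2-TZVP//B3LYP-D3(BJ)/def2-SVP in the gas phase: the ethyl member, -14.7 kcal/mol, and the methyl member, -14.7 kcal/mol, and the chloro member, -14.0 kcal/mol, about the same; the methoxy member, -8.8 kcal/mol.

With the energies in hand, look at the transition states themselves. The bond to watch is C8-O9, the new link to the aldehyde oxygen. In rising order of the length of C8-O9 at the transition state: the methoxy member, 1.99 Å; the chloro member, 2.05 Å, and the ethyl member, 2.05 Å, and the methyl member, 2.05 Å, about the same.

A second ruler is bond order, and by bond order is meant the Wiberg bond order in the IAO basis, at B3LYP-D3(BJ)/def2-SVP. Each forming bond can then be placed on its way from the separate molecules to the product, one member at a time. For chloro, C1-C7 has covered 51% of the way to its product bond order at the transition state of the chloro member, and C8-O9 has covered 38% of the way to its product bond order. Turning to methoxy, C1-C7 has covered 53% of the way to its product bond order at the transition state of the methoxy member, and C8-O9 has covered 43% of the way to its product bond order. With methyl on C1, C1-C7 has covered 52% of the way to its product bond order at the transition state of the methyl member, and C8-O9 has covered 38% of the way to its product bond order. The ethyl case reads like this: C1-C7 has covered 52% of the way to its product bond order at the transition state of the ethyl member, and C8-O9 has covered 38% of the way to its product bond order. Both new bonds can also be taken as one figure for each member. The two forming bonds have made 45% of their change in bond order on average at the transition state of the chloro member, and the two forming bonds have made 48% of their change in bond order on average at the transition state of the methoxy member. For the pair with carbon on C1, the two forming bonds have made 45% of their change in bond order on average at the transition state of the methyl member, and the two forming bonds have made 45% of their change in bond order on average at the transition state of the ethyl member.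

The last question is how evenly the two new bonds share the work. The calculation reports a synchronicity of 0.85 at the transition state of the chloro member and a synchronicity of 0.89 at the transition state of the methoxy member. Beside these stand a synchronicity of 0.85 at the transition state of the methyl member and a synchronicity of 0.85 at the transition state of the ethyl member. The transition state is central in all four members.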